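`C/[N:9]=[CH:8]/[C:4](OC(F)(F)F)=[CH:5]\[O:2][SiH:1](C)C>>C[N:9](/[CH:8]=[C:4](/OC(F)(F)F)[CH:5]=[O:2])[SiH:1](C)C`

`C/[N:9]=[CH:8]/[C:4](C)=[CH:5]\[O:2][SiH:1](C)C>>C[N:9](/[CH:8]=[C:4](/C)[CH:5]=[O:2])[SiH:1](C)C`

Each of the two reactions drawn here, read from left to right, is a 1,5-shift of a silyl group from oxygen to nitrogen.

The single change: C4 carries a trifluoromethoxy group, bound through its oxygen, in the trifluoromethoxy member and a methyl group in the methyl member. Everything else in the two drawings is identical. Each reactant is built on the chain O2, C5, C4, C8, N9. At one end, O2 holds the dimethylsilyl group, whose silicon Si1 also bears one hydrogen, and C5 is double-bonded to C4: a silyl enol ether. At the other end, C8 is double-bonded to N9: an imine whose nitrogen bears a methyl group. In both reactions N9-Si1 forms and O2-Si1 breaks. Along the chain, C5-O2 rises to a double bond, C4-C5 drops to a single bond, C8-C4 rises to a double bond and N9-C8 drops to a single bond. The varied group stands on the middle atom of the chain. C4 is part of neither bond that forms or breaks: C5 stands between it and O2, C8 between it and N9. Each product is an aldehyde with C5 as the carbonyl carbon, and also a silyl enamine: N9 holds Si1, its methyl group and C8.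

Which barrier is the lower is said only for gaps over 1.0 kcal/mol; no structure is optimised anew for either level: the geometries are those of B3LYP-D3(BJ)/def2-SVP; the barriers are told in electronic energy, in the gas phase; both members' barriers are counted from the reactant at its lowest located minimum.

At M06-2X/def2-TZVP the calculation gives 6.9 kcal/mol for the trifluoromethoxy member and 8.8 kcal/mol for the methyl member; the gap is 1.9 kcal/mol, and the lower barrier is the trifluoromethoxy member's.

At ωB97M-V/def2-TZVP the barrier is 5.6 kcal/mol for the trifluoromethoxy member and 7.5 kcal/mol for the methyl member: the trifluoromethoxy member has the lower one, by 1.9 kcal/mol.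

From M06-2X/def2-TZVP to ωB97M-V/def2-TZVP the trifluoromethoxy member's barrier moves by -1.3 kcal/mol and the methyl member's by -1.3 kcal/mol: taken as the methyl member's barrier less the trifluoromethoxy member's, the gap is +1.9 kcal/mol before the change and after, no move to the tenth.

Over 72 counted pairs, made of 62 reactions of this class, the sizes of the moves have these medians: 1.3 kcal/mol for a barrier, 0.4 kcal/mol for a gap; for eight of ten gaps the move is 0.7 kcal/mol or less; counted over the 51 pairs whose gap is called at M06-2X/def2-TZVP: the same order at ωB97M-V/def2-TZVP in 50, the other order in none, too close to call in 1; this pair is among those counted.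

When a further pair of the class is taken up, the gap at ωB97M-V/def2-TZVP is estimated as the gap at M06-2X/def2-TZVP, plus or minus 0.7 kcal/mol in eight cases of ten; the barriers themselves move at least twice as far: 1.3 kcal/mol in the median against 0.4 kcal/mol; these numbers leave aside how near either level comes to the truth.

This pair's gap moves by 0.0 kcal/mol, within the 0.7 kcal/mol that eight of ten keep; the pair's order holds: the trifluoromethoxy member has the lower barrier at M06-2X/def2-TZVP and at ωB97M-V/def2-TZVP.

How often such an estimate holds was counted on some computed cases of the class; for further cases it may hold less often.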